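What sits on or next to the reacting atoms? In `F[C:7]([CH:6]=[CH2:4])=[CH2:9]` a fluorine sits on C7, right beside the methylene end C9, while the other methylene end, C4, is joined to C6, which carries a hydrogen. In `N#C[C:1]#[CH:2]` the cyano group sits on C1, and C2 carries a hydrogen. The step as drawn is `F[C:7]([CH:6]=[CH2:4])=[CH2:9].N#C[C:1]#[CH:2]>>N#C[C:1]1=[CH:2][CH2:4][CH:6]=[C:7](F)[CH2:9]1`.

As drawn, from left to right, this step is a Diels-Alder reaction with an alkyne as the dienophile.

What must change can be read from the drawing. Two bonds form, C4-C2 and C9-C1, so a six-membered ring closes. C6-C7 rises to a double bond. C4-C6 and C7-C9 each drop to a single bond. C2-C1, triple in the alkyne, is drawn double in the product.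

How high should the climb be? The forecaster reasoned that the cyano group would make the alkyne an electron-poor partner. It reasoned, probably mistakenly, that the pairing of C9 with C1 should be the electronically preferred one; the usual picture pairs C9 with C2, the electrophilic end of the alkyne. The forecaster thought that alkynes should be less willing partners than activated alkenes, and it assumed that the diene would have to take up the cisoid geometry. For the overall energy, the forecaster reasoned that two pi bonds would be traded for two new single bonds, which it judged strongly downhill. It expected the substituents to have small effects on that balance.

Before any number means something, its terms have to be known. Energies are given in electronic energy at ωB97M-V/def2-TZVP//B3LYP-D3(BJ)/def2-SVP in the gas phase and a barrier is counted from the separated molecules, unless something else is named. The calculation finds a 21.4 kcal/mol barrier in electronic energy above the separated molecules at ωB97M-V/def2-TZVP//B3LYP-D3(BJ)/def2-SVP in the gas phase. The blind forecast of 21.0 kcal/mol for the barrier in electronic energy above the separated molecules at ωB97M-V/def2-TZVP//B3LYP-D3(BJ)/def2-SVP in the gas phase turned out 0.4 kcal/mol too low, which counts as a hit.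

Does the answer depend on where the count starts? Counted from the complex, the calculation has a 21.1 kcal/mol barrier in electronic energy above the complex of the two partners at ωB97M-V/def2-TZVP//B3LYP-D3(BJ)/def2-SVP in the gas phase. The same question can be put to the level that produced the geometries. The barrier in electronic energy at B3LYP-D3(BJ)/def2-SVP in the gas phase counted from the complex of the two partners and that counted from the separated molecules lie 0.0 kcal/mol apart, which counts as about the same. The depth of the complex is no sharp number here: in a double-zeta basis close partners borrow each other's basis functions, and that lowers both the complex and the transition state by a few kcal/mol against the separated molecules.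

What happens if the structures stay fixed and the method changes? One set of structures, the saddle point and the minima on both sides as optimised at B3LYP-D3(BJ)/def2-SVP, gives a barrier in electronic energy above the separated molecules in the gas phase of 15.4 kcal/mol at B3LYP-D3(BJ)/def2-SVP, 20.7 kcal/mol at B3LYP/6-31G(d), 14.7 kcal/mol at PBE0-D3(BJ)/def2-TZVP, 19.4 kcal/mol at ωB97X-D/def2-SVP and 21.4 kcal/mol at ωB97M-V/def2-TZVP. Three of these can be read against the level of the geometries. Set against B3LYP-D3(BJ)/def2-SVP, B3LYP/6-31G(d)//B3LYP-D3(BJ)/def2-SVP raises the barrier, counted from the separated molecules, by 5.3 kcal/mol; both barriers are in electronic energy in the gas phase. Likewise, set against B3LYP-D3(BJ)/def2-SVP, ωB97X-D/def2-SVP//B3LYP-D3(BJ)/def2-SVP raises the barrier, counted from the separated molecules, by 4.0 kcal/mol; both barriers are in electronic energy in the gas phase. For the third, set against B3LYP-D3(BJ)/def2-SVP, PBE0-D3(BJ)/def2-TZVP//B3LYP-D3(BJ)/def2-SVP moves the barrier, counted from the separated molecules, by 0.7 kcal/mol: the two values count as about the same; both barriers are in electronic energy in the gas phase.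

And what does a surrounding continuum do to the same saddle point? The barrier, counted from the separated molecules, moves by 0.5 kcal/mol on the way from the gas phase into a conductor-like polarizable continuum model of toluene, at B3LYP-D3(BJ)/def2-SVP, in electronic energy: the two values count as about the same. Next, the barrier, counted from the separated molecules, moves by 0.9 kcal/mol on the way from the gas phase into the SMD (solvation model based on density) continuum model of toluene, at B3LYP-D3(BJ)/def2-SVP, in electronic energy: the two values count as about the same. Lastly, the barrier, counted from the separated molecules, falls by 2.0 kcal/mol on the way from the gas phase into the SMD (solvation model based on density) continuum model of acetonitrile, at B3LYP-D3(BJ)/def2-SVP, in electronic energy.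

Where does the step lead? The path ends with a -68.0 kcal/mol reaction energy in electronic energy between the minima at the two ends of the path at ωB97M-V/def2-TZVP//B3LYP-D3(BJ)/def2-SVP in the gas phase. Its geometry level has a -67.6 kcal/mol reaction energy in electronic energy between the minima at the two ends of the path at B3LYP-D3(BJ)/def2-SVP in the gas phase. The separate molecules give a -67.7 kcal/mol reaction energy in electronic energy between the separate, relaxed molecules of the two sides at ωB97M-V/def2-TZVP//B3LYP-D3(BJ)/def2-SVP in the gas phase. The blind forecast of -55.0 kcal/mol for the reaction energy in electronic energy between the separate, relaxed molecules of the two sides at ωB97M-V/def2-TZVP//B3LYP-D3(BJ)/def2-SVP in the gas phase turned out 12.7 kcal/mol too high.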